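`C[SiH:6](C)[O:3]/[C:2](C(F)(F)F)=[CH:5]\[C:9](C1CC1)=[O:8]`

You have to make O8-Si6 and break O3-Si6 here: `C[SiH:6](C)[O:3]/[C:2](C(F)(F)F)=[CH:5]\[C:9](C1CC1)=[O:8]>>C[SiH:6](C)[O:8]/[C:9](C1CC1)=[CH:5]\[C:2](C(F)(F)F)=[O:3]`. The step drawn here, read from left to right, is a 1,5-shift of a silyl group between the two oxygens of a silyl enol ether of a 1,3-dicarbonyl compound.

What are you looking at on the left? Si6 carries two methyl groups and one hydrogen, and it is bonded to O3. O3 is bonded to C2, which bears a trifluoromethyl group and is double-bonded to C5. C5 carries one hydrogen and is joined to C9, a ketone carbon with O8 as its carbonyl oxygen. The other substituent on C9 is a cyclopropyl group, a three-membered carbon ring joined through one of its carbons.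

How are the two oxygens related? Walk along the chain O3, C2, C5, C9, O8: that makes five atoms in a row, with three carbons between the oxygens. Si6 passes from one end of that chain to the other.

What happens to the bonds inside the chain? C9-C5 rises to a double bond, and C5-C2 drops to a single bond. O8-C9 drops to a single bond, and C2-O3 rises to a double bond.

And what do you have on the right? It is a trifluoromethyl ketone at C2, with O3 as its carbonyl oxygen, and a silyl enol ether at C9, whose oxygen O8 holds Si6.

The geometries are those optimised in the gas phase, and a solvent model enters by single-point energies on them; every barrier is taken from the reactant at its lowest located minimum; the barriers told here are electronic energies, all at B3LYP-D3(BJ)/def2-SVP. This step has a barrier of 8.3 kcal/mol in a conductor-like polarizable continuum model of acetonitrile and one of 8.0 kcal/mol in the SMD (solvation model based on density) continuum model of acetonitrile; that makes a shift of -0.3 kcal/mol. Looking at all 171 counted steps of this class, the barrier shifts by a median of -0.2 kcal/mol, in eight of ten steps by -0.3 kcal/mol to -0.2 kcal/mol; this step is one of the counted; it lies at the lower edge of that span. If a further step of this class is in question, the barrier in the SMD model of acetonitrile is estimated as the one in the conductor-like model of acetonitrile less 0.2 kcal/mol; that estimate has a margin of 0.1 kcal/mol (so far does the span reach from its median); what the margin covers is the shift's spread among the counted steps, not a model's error. This step's barrier by the rule is 8.3 kcal/mol less 0.2 kcal/mol, which is 8.1 kcal/mol, and the calculation in the SMD model of acetonitrile has 8.0 kcal/mol, and that leaves 0.1 kcal/mol, inside the margin; without the 0.2 kcal/mol of the rule the gap is 0.3 kcal/mol.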